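I start with what sits on the reacting atoms. The diene is `C/[CH:3]=[CH:1]/[CH:5]=[CH:2]/C#N`. C3 carries a methyl group, and C2 at the other end carries a cyano group. C1 and C5 in between bear only hydrogen. The other partner is `N#C/[CH:6]=[CH:7]/Cl`. Here C6 carries a cyano group and C7 carries a chlorine atom.

Now the bonds. The product is `C[C@@H:3]1[CH:1]=[CH:5][C@H:2](C#N)[C@@H:6](C#N)[C@@H:7]1Cl`. C3-C7 forms and C2-C6 forms, so a ring of six carbon atoms closes. C3-C1 drops to a single bond. C5-C2 drops to a single bond. C7-C6 drops to a single bond. C1-C5 rises to a double bond. I commit to that: two new bonds, the methyl end of the diene joined to the carbon with chlorine, the two carbons with cyano groups joined to each other.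

At the saddle point the reacting atoms form a ring of six atoms, and its shape is exo. The saddle point and the minima on both sides were optimised at B3LYP-D3(BJ)/def2-SVP; every other level is a single point on those geometries.

How high is the barrier? What does each of the other levels make of it? Before any energy I fix the convention: barriers are counted from the separated molecules; unless something else is named they are given in electronic energy, in the gas phase, at B3LYP-D3(BJ)/def2-SVP.

On the geometry's own level the calculation finds a barrier in electronic energy above the separated molecules at B3LYP-D3(BJ)/def2-SVP in the gas phase that comes to 15.6 kcal/mol. I go on to the next level by name, and the step has a barrier in electronic energy above the separated molecules at B3LYP/6-31G(d)//B3LYP-D3(BJ)/def2-SVP in the gas phase that comes to 27.7 kcal/mol. Then the following pair of levels, one basis set and then the other. I write down a barrier in electronic energy above the separated molecules at M06-2X/6-311+G(d,p)//B3LYP-D3(BJ)/def2-SVP in the gas phase that comes to 18.3 kcal/mol. Beside it stands a barrier in electronic energy above the separated molecules at M06-2X/def2-TZVP//B3LYP-D3(BJ)/def2-SVP in the gas phase that comes to 21.4 kcal/mol.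

Now the shifts against the geometry's own level, in the same order. In electronic energy in the gas phase, the change from B3LYP-D3(BJ)/def2-SVP to B3LYP/6-31G(d)//B3LYP-D3(BJ)/def2-SVP raises the barrier, counted from the separated molecules, by 12.1 kcal/mol. Next, in electronic energy in the gas phase, the change from B3LYP-D3(BJ)/def2-SVP to M06-2X/6-311+G(d,p)//B3LYP-D3(BJ)/def2-SVP raises the barrier, counted from the separated molecules, by 2.7 kcal/mol. And then, in electronic energy in the gas phase, the change from B3LYP-D3(BJ)/def2-SVP to M06-2X/def2-TZVP//B3LYP-D3(BJ)/def2-SVP raises the barrier, counted from the separated molecules, by 5.8 kcal/mol.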